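`[CH2:5]=[N+:3]=[N-:6].C[Si](C)(C)[C:7](C)=[CH2:9]`

Five atoms make up the ring in which the bonds change at the saddle point: C5, N3 and N6 from the diazo compound, C7 and C9 from the alkene. The whole step is `[CH2:5]=[N+:3]=[N-:6].C[Si](C)(C)[C:7](C)=[CH2:9]>>C[Si](C)(C)[C@@:7]1(C)[CH2:5][N:3]=[N:6][CH2:9]1`. One partner, `[CH2:5]=[N+:3]=[N-:6]`, is a chain of three atoms with a methylene end at C5, a formal positive charge on N3 and a formal negative charge on N6. The other partner, `C[Si](C)(C)[C:7](C)=[CH2:9]`, has a double bond between C7 and C9. C7 bears a methyl group and the trimethylsilyl group, and C9 is a plain methylene end.

Reading from these drawings to the product `C[Si](C)(C)[C@@:7]1(C)[CH2:5][N:3]=[N:6][CH2:9]1`, two bonds form. C5-C7 is a new bond that ties the methylene carbon of the diazo compound to the silyl-bearing carbon. N6-C9 is a new bond that ties the outer nitrogen to the methylene end of the alkene. C5-N3 drops to a single bond. C7-C9 drops to a single bond as well.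

The saddle point and the minima on both sides were optimised at B3LYP-D3(BJ)/def2-SVP in the gas phase. The other two levels are single points on those structures. A chemist who picks up a barrier for this ring closure picks it up at some level. What does a change of level do to the number here? How high is the barrier at each of the three levels?

To settle the terms, energies are given in electronic energy at B3LYP-D3(BJ)/def2-SVP in the gas phase, unless something else is named, and a barrier is counted from the separated molecules. The shifts come ahead of the barriers. For this ring closure, going from B3LYP-D3(BJ)/def2-SVP to M06-2X/def2-TZVP//B3LYP-D3(BJ)/def2-SVP, in electronic energy in the gas phase, raises the barrier, counted from the separated molecules, by 5.1 kcal/mol. With the remaining level, going from B3LYP-D3(BJ)/def2-SVP to PBE0-D3(BJ)/def2-SVP//B3LYP-D3(BJ)/def2-SVP, in electronic energy in the gas phase, moves the barrier, counted from the separated molecules, by 0.7 kcal/mol, which counts as about the same.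

Now the barriers themselves, in the same order of levels. The geometry's own level yields a barrier of 12.9 kcal/mol in electronic energy above the separated molecules at B3LYP-D3(BJ)/def2-SVP in the gas phase. The next single point has a barrier of 18.0 kcal/mol in electronic energy above the separated molecules at M06-2X/def2-TZVP//B3LYP-D3(BJ)/def2-SVP in the gas phase. The remaining single point comes out as a barrier of 12.2 kcal/mol in electronic energy above the separated molecules at PBE0-D3(BJ)/def2-SVP//B3LYP-D3(BJ)/def2-SVP in the gas phase.

The energy of the ring closure from one side to the other is a separate matter. At the geometry's own level the calculation finds a reaction energy in electronic energy between the separate, relaxed molecules of the two sides at B3LYP-D3(BJ)/def2-SVP in the gas phase that comes to -32.1 kcal/mol. The next level in the order has a reaction energy in electronic energy between the separate, relaxed molecules of the two sides at M06-2X/def2-TZVP//B3LYP-D3(BJ)/def2-SVP in the gas phase that comes to -34.1 kcal/mol. For the remaining level there is a reaction energy in electronic energy between the separate, relaxed molecules of the two sides at PBE0-D3(BJ)/def2-SVP//B3LYP-D3(BJ)/def2-SVP in the gas phase that comes to -40.6 kcal/mol.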